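In the furan `Br[c:5]1[cH:9][cH:4]o[cH:6]1` one bromine sits on C5, next to the ring carbon C6, while C4 and C9 on the other side of the ring carry only hydrogen. C4 and C6 are the two carbons joined to the ring oxygen. In the acrylate `COC(=O)[C:1](Br)=[CH2:7]` the carbon C1 bears both a bromine and the methyl ester group, and C7 is an unsubstituted methylene end. The product `COC(=O)[C@@:1]1(Br)[C@@H:4]2O[C@@H:6]([C:5](Br)=[CH:9]2)[CH2:7]1` tells which atoms meet: C4-C1 forms and C6-C7 forms, so the doubly substituted C1 is joined to the furan carbon remote from the ring bromine, and the methylene end to the carbon beside it. Within the furan, C4-C9 drops to a single bond and C5-C6 drops to a single bond, while C9-C5 rises to a double bond; in the acrylate, C1-C7 drops to a single bond. The oxygen stays as a bridge between C4 and C6. At the saddle point the reacting atoms form a ring of six atoms, and the approach is endo.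

The saddle point and the minima on both sides were optimised at B3LYP-D3(BJ)/def2-SVP; every other level treated here is a single point on those structures. How high is the barrier at the level of the geometries, and how does the number differ when another level is applied to the same structures?

As a convention, energies are given in electronic energy at B3LYP-D3(BJ)/def2-SVP in the gas phase, unless something else is named, and a barrier is counted from the separated molecules. For the approach of the two molecules the calculation gives a barrier of 11.5 kcal/mol in electronic energy above the separated molecules at B3LYP-D3(BJ)/def2-SVP in the gas phase. The balance of the step is a reaction energy in electronic energy between the separate, relaxed molecules of the two sides at B3LYP-D3(BJ)/def2-SVP in the gas phase that comes to -14.0 kcal/mol.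

The levels built on the same parent come next. Its plain form with the same basis set yields a barrier of 22.1 kcal/mol in electronic energy above the separated molecules at B3LYP/def2-SVP//B3LYP-D3(BJ)/def2-SVP in the gas phase. Against the level of the geometries, going from B3LYP-D3(BJ)/def2-SVP to B3LYP/def2-SVP//B3LYP-D3(BJ)/def2-SVP, in electronic energy in the gas phase, raises the barrier, counted from the separated molecules, by 10.6 kcal/mol. The other basis set leads to a barrier of 21.3 kcal/mol in electronic energy above the separated molecules at B3LYP/6-31G(d)//B3LYP-D3(BJ)/def2-SVP in the gas phase, and going from B3LYP-D3(BJ)/def2-SVP to B3LYP/6-31G(d)//B3LYP-D3(BJ)/def2-SVP, in electronic energy in the gas phase, raises the barrier, counted from the separated molecules, by 9.8 kcal/mol.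

What do the two remaining levels make of the same saddle point? One of them returns a barrier of 18.6 kcal/mol in electronic energy above the separated molecules at ωB97X-D/def2-TZVP//B3LYP-D3(BJ)/def2-SVP in the gas phase; here going from B3LYP-D3(BJ)/def2-SVP to ωB97X-D/def2-TZVP//B3LYP-D3(BJ)/def2-SVP, in electronic energy in the gas phase, raises the barrier, counted from the separated molecules, by 7.1 kcal/mol. The other has a barrier of 16.4 kcal/mol in electronic energy above the separated molecules at ωB97M-V/def2-TZVP//B3LYP-D3(BJ)/def2-SVP in the gas phase. For this last level, going from B3LYP-D3(BJ)/def2-SVP to ωB97M-V/def2-TZVP//B3LYP-D3(BJ)/def2-SVP, in electronic energy in the gas phase, raises the barrier, counted from the separated molecules, by 4.9 kcal/mol.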